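In `CC(=O)N(C)c1ccc(-[c:1]2[n:2][n:5][n:4](C)[n:6]2)cc1>>CC(=O)N(C)c1ccc([C:1]#[N+:6][N-:4]C)cc1.[N:2]#[N:5]`, C1 carries a benzene ring and N4 a methyl group, while N2, N5 and N6 bear no substituent. Across the benzene ring from C1 stands a nitrogen with a methyl group and an acetyl group of its own, and that part of the molecule is drawn alike on both sides.

What must change? The tetrazole is a five-membered ring. Two of its bonds break, C1-N2 and N4-N5. N2 and N5 leave as dinitrogen, while C1, N6 and N4 stay joined as a chain on the benzene ring, drawn with a positive charge on N6 and a negative charge on N4. The step drawn here, read from left to right, is a loss of dinitrogen from a 2,5-disubstituted tetrazole to a nitrile imine.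

Where was the geometry found? The saddle point and the minima on both sides were optimised at B3LYP-D3(BJ)/def2-SVP in the gas phase. Every other level in this text is a single point on those structures.

How high is the climb to this saddle point? For all that comes, barriers are counted from the minimum at the reactant end of the path; unless something else is named they are given in electronic energy, in the gas phase, at B3LYP-D3(BJ)/def2-SVP. The calculation finds a barrier of 44.4 kcal/mol in electronic energy above the minimum at the reactant end of the path at B3LYP-D3(BJ)/def2-SVP in the gas phase.

What do the other levels give for the same saddle point? The first of them has a barrier of 44.5 kcal/mol in electronic energy above the minimum at the reactant end of the path at B3LYP/def2-SVP//B3LYP-D3(BJ)/def2-SVP in the gas phase. With another basis set there is a barrier of 43.2 kcal/mol in electronic energy above the minimum at the reactant end of the path at B3LYP-D3(BJ)/6-31G(d)//B3LYP-D3(BJ)/def2-SVP in the gas phase. A different functional and basis set give a barrier of 50.9 kcal/mol in electronic energy above the minimum at the reactant end of the path at M06-2X/6-311+G(d,p)//B3LYP-D3(BJ)/def2-SVP in the gas phase. The remaining level yields a barrier of 52.4 kcal/mol in electronic energy above the minimum at the reactant end of the path at ωB97M-V/def2-TZVP//B3LYP-D3(BJ)/def2-SVP in the gas phase.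

And what separates the two ends of the path, the tetrazole on one side and the two products on the other? The starting point here is a reaction energy in electronic energy between the minima at the two ends of the path at B3LYP-D3(BJ)/def2-SVP in the gas phase that comes to 25.9 kcal/mol. Next stand a reaction energy in electronic energy between the minima at the two ends of the path at B3LYP/def2-SVP//B3LYP-D3(BJ)/def2-SVP in the gas phase that comes to 24.0 kcal/mol and a reaction energy in electronic energy between the minima at the two ends of the path at B3LYP-D3(BJ)/6-31G(d)//B3LYP-D3(BJ)/def2-SVP in the gas phase that comes to 27.0 kcal/mol. The remaining two are a reaction energy in electronic energy between the minima at the two ends of the path at M06-2X/6-311+G(d,p)//B3LYP-D3(BJ)/def2-SVP in the gas phase that comes to 25.7 kcal/mol and a reaction energy in electronic energy between the minima at the two ends of the path at ωB97M-V/def2-TZVP//B3LYP-D3(BJ)/def2-SVP in the gas phase that comes to 28.9 kcal/mol.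

How large is each shift of the barrier against the geometry's own level, and in which direction does it go? Take the levels in the same order as before. Going from B3LYP-D3(BJ)/def2-SVP to B3LYP/def2-SVP//B3LYP-D3(BJ)/def2-SVP, in electronic energy in the gas phase, moves the barrier, counted from the minimum at the reactant end of the path, by 0.1 kcal/mol, which counts as about the same. For the change of basis set, going from B3LYP-D3(BJ)/def2-SVP to B3LYP-D3(BJ)/6-31G(d)//B3LYP-D3(BJ)/def2-SVP, in electronic energy in the gas phase, lowers the barrier, counted from the minimum at the reactant end of the path, by 1.2 kcal/mol. Turning to the next level, going from B3LYP-D3(BJ)/def2-SVP to M06-2X/6-311+G(d,p)//B3LYP-D3(BJ)/def2-SVP, in electronic energy in the gas phase, raises the barrier, counted from the minimum at the reactant end of the path, by 6.5 kcal/mol. Finally, going from B3LYP-D3(BJ)/def2-SVP to ωB97M-V/def2-TZVP//B3LYP-D3(BJ)/def2-SVP, in electronic energy in the gas phase, raises the barrier, counted from the minimum at the reactant end of the path, by 8.0 kcal/mol.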